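Look at the drawing with me. Take the diene `[CH2:3]=[CH:1][C:5](=[CH2:8])C=O`: its formyl group sits on C5, the terminus C8 is bonded to that same carbon, and the other terminus, C3, is bonded to C1. Its partner is the aldehyde `CN(C)C(=O)C[CH:9]=[O:6]`, whose carbonyl carbon C9 carries a methylene, and that methylene carries the dimethylcarbamoyl group. Here is the whole step: `O=C[C:5]([CH:1]=[CH2:3])=[CH2:8].CN(C)C(=O)C[CH:9]=[O:6]>>CN(C)C(=O)C[C@@H:9]1[CH2:3][CH:1]=[C:5](C=O)[CH2:8][O:6]1`. C3-C9 forms and C8-O6 forms. C1-C5 rises to a double bond, and C3-C1, C5-C8 and C9-O6 each drop to a single bond.

What has been changed in the second reaction? Only the group on that methylene: the aldehyde is now `[O:6]=[CH:9]Cc1ccco1`, with a 2-furyl group in place of the dimethylcarbamoyl group. Neither group sits on a reacting atom or next to one: each stands one carbon away from C9.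

What would you expect from the structures? The forecaster reasoned that the dimethylcarbamoyl group would pull electron density away from C9 through the methylene and make that carbon more electrophilic. It expected the 2-furyl group to do nothing of the kind, and it judged that any contact of its ring with the diene would be worth less than that pull. The forecaster expected the dimethylcarbamoyl member to have the lower barrier, and it expected the carbon between group and C9 to limit the gap.

Unless the sentence names something else, read every energy as electronic energy at ωB97M-V/def2-TZVP on geometries from B3LYP-D3(BJ)/def2-SVP in the gas phase and every barrier as measured from the separated molecules. The blind forecast that the dimethylcarbamoyl member would have the lower barrier does not hold: the barrier in electronic energy above the separated molecules at ωB97M-V/def2-TZVP//B3LYP-D3(BJ)/def2-SVP in the gas phase for the 2-furyl member, 19.9 kcal/mol, is lower than that for the dimethylcarbamoyl member, 21.1 kcal/mol. On the size of the gap, the blind forecast of 1.5 kcal/mol for the gap by which the dimethylcarbamoyl member would lie below the other, both barriers taken in electronic energy above the separated molecules at ωB97M-V/def2-TZVP//B3LYP-D3(BJ)/def2-SVP in the gas phase, came out 2.7 kcal/mol too large. So what does the swap do to the barrier? The barrier in electronic energy above the separated molecules at ωB97M-V/def2-TZVP//B3LYP-D3(BJ)/def2-SVP in the gas phase of the 2-furyl member lies 1.2 kcal/mol below that of the dimethylcarbamoyl member.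

Now to the transition states. In the dimethylcarbamoyl member the reacting atoms form a ring of six atoms, endo; in the 2-furyl member they form a ring of six atoms, endo. C9 is the reacting atom one carbon away from the change. The bond to ask about is C3-C9, then C8-O6, with the charges on the atoms they join. Charges are IAO charges and bond orders are Wiberg bond orders in the IAO basis, at B3LYP-D3(BJ)/def2-SVP. The two members are about the same in the share of its change in bond order that C3-C9 has made, the share of its change in bond order that C8-O6 has made, the charge on C3, the charge on C8, the charge on C9 and the charge on O6, all at the transition state. And where on the path does each saddle point stand? The transition state is central in both members.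

Where does the step end? The reaction energy in electronic energy between the separate, relaxed molecules of the two sides at ωB97M-V/def2-TZVP//B3LYP-D3(BJ)/def2-SVP in the gas phase for the dimethylcarbamoyl member, -33.2 kcal/mol, and that for the 2-furyl member, -33.6 kcal/mol, are about the same.

Finally, what do the geometry calculations themselves say of the two barriers? The barrier in electronic energy above the separated molecules at B3LYP-D3(BJ)/def2-SVP in the gas phase for the dimethylcarbamoyl member, 15.9 kcal/mol, is higher than that for the 2-furyl member, 14.0 kcal/mol.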